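Which groups sit on or next to the reacting atoms in `Fc1ccccc1[C:7](=[O:2])/[CH:8]=[C:9](/C(F)(F)F)[O:4][SiH3:1]>>Fc1ccccc1/[C:7]([O:2][SiH3:1])=[CH:8]/[C:9](C(F)(F)F)=[O:4]`? On the left, O4 carries the silyl group and is bonded to C9. C9 also bears a trifluoromethyl group and is double-bonded to C8. C8 has one hydrogen and links C9 to C7, a carbonyl carbon double-bonded to O2. C7 bears a phenyl ring with a fluorine on the ring carbon next to the point of attachment.

The step drawn here, read from left to right, is a 1,5-shift of a silyl group between the two oxygens of a silyl enol ether of a 1,3-dicarbonyl compound.

Which bonds to silicon change? O2-Si1 forms and O4-Si1 breaks, as the silyl group passes from O4 to O2. Si1 carries three hydrogens besides the oxygen it is bonded to.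

What happens along the chain between the two oxygens? C7-C8 rises to a double bond and C8-C9 drops to a single bond. At the ends of the chain, O2-C7 drops to a single bond and C9-O4 rises to a double bond.

What molecule stands on the right? It is an isomer of the reactant, and neither molecule carries a formal charge. Its enol oxygen is O2, on the carbon that bears the fluorinated phenyl ring, and its carbonyl group is C9 with O4, a ketone that bears the trifluoromethyl group.

Every barrier is taken from the reactant at its lowest located minimum; nothing was optimised in a solvent model: the gas-phase geometries are kept, and the energy in such a model is computed on them as they are; all barriers rest on electronic energies from B3LYP-D3(BJ)/def2-SVP. This step's barrier is 5.0 kcal/mol in a conductor-like polarizable continuum model of acetonitrile and 4.8 kcal/mol in the SMD (solvation model based on density) continuum model of acetonitrile, a shift of -0.2 kcal/mol with the change of model. Across the 171 steps counted in this class, the shift of the barrier has -0.2 kcal/mol as its median and -0.3 kcal/mol to -0.2 kcal/mol as the span of eight in ten; this step belongs to those counted and lies at the upper edge of that span. Turning to a further step of this class, take 0.2 kcal/mol off its barrier in the conductor-like model of acetonitrile to estimate the one in the SMD model of acetonitrile, in most cases within 0.1 kcal/mol, the farthest that the span runs from its median; such a margin leaves each model's own error aside. Put to this step, the rule gives 5.0 kcal/mol less 0.2 kcal/mol, or 4.8 kcal/mol: to the tenth the barrier computed in the SMD model of acetonitrile; had nothing been taken off, 0.2 kcal/mol would lie between the two.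

How often such an estimate holds was counted on some computed cases of the class; for further cases it may hold less often.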